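`CO[C:7]1=[N:3][C@H:8](Br)[CH2:1]1`

What happens to the barrier of this ring opening when the group on C8 is bromo in one molecule and dioxolanyl in the other?

Let us begin with what the drawings show. The bromo member is `CO[C:7]1=[N:3][C@H:8](Br)[CH2:1]1` and the dioxolanyl member is `CO[C:7]1=[N:3][C@H:8](C2OCCO2)[CH2:1]1`. Both are four-membered rings. C7 carries a methoxy group and is double-bonded to N3, C1 is a methylene carbon, and C8 carries a hydrogen and the group that varies. In the bromo member, that group is a bromine atom. In the other member, the atom attached to C8 is a carbon bearing two ring oxygens.

Now the reaction, written out for the bromo member: `CO[C:7]1=[N:3][C@H:8](Br)[CH2:1]1>>CO[C:7](/[N:3]=[CH:8]/Br)=[CH2:1]`. In each member C1-C8 breaks, C1-C7 rises to a double bond, N3-C8 rises to a double bond and C7-N3 drops to a single bond. The ring opens to a chain, `C=C(/N=C/Br)OC` in one case and `C=C(/N=C/C1OCCO1)OC` in the other. The one change therefore sits directly on an atom of the breaking bond.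

Before any number, consider what a forecaster made of these structures alone. The forecaster reasoned that a bromine lone pair on C8 would feed into the antibonding orbital of the stretching C1-C8 bond. It expected this to ease the opening. The forecaster pictured the dioxolanyl group as a somewhat electron-poor alkyl group that would have no lone pair on its attached carbon. That group would do little to help the bond break. The forecaster concluded that the bromo member would have the lower barrier, and it guessed a definite gap between the two.

What follows is electronic energy at ωB97M-V/def2-TZVP on geometries from B3LYP-D3(BJ)/def2-SVP in the gas phase wherever nothing else is named, with each barrier counted from the reactant at its lowest located minimum. As to the ordering of the two barriers, the blind forecast that the bromo member would have the lower barrier holds: the barrier in electronic energy above the reactant at its lowest located minimum at ωB97M-V/def2-TZVP//B3LYP-D3(BJ)/def2-SVP in the gas phase for the bromo member, 37.4 kcal/mol, is lower than that for the 1,3-dioxolan-2-yl member, 41.4 kcal/mol. The blind forecast of 4.0 kcal/mol for the gap by which the bromo member would lie below the other, both barriers taken in electronic energy above the reactant at its lowest located minimum at ωB97M-V/def2-TZVP//B3LYP-D3(BJ)/def2-SVP in the gas phase, came out exactly right, which counts as a hit. Set side by side, the barrier in electronic energy above the reactant at its lowest located minimum at ωB97M-V/def2-TZVP//B3LYP-D3(BJ)/def2-SVP in the gas phase of the bromo member lies 4.0 kcal/mol below that of the 1,3-dioxolan-2-yl member.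

Now look at each transition state. The varied group stands on C8. The bond to ask about next is C1-C8, the one that breaks. At the two saddle points, C1-C8 at the transition state of the 1,3-dioxolan-2-yl member, 2.17 Å, and that bond at the transition state of the bromo member, 2.15 Å, are about the same.

Next comes the overall progress of the bonds. As the convention for that, the bond orders are of Wiberg's kind, in the IAO basis, at B3LYP-D3(BJ)/def2-SVP. The transition state is central in both members.

The step ends in the open chain. For that end point, the reaction energy in electronic energy between the separate, relaxed molecules of the two sides at ωB97M-V/def2-TZVP//B3LYP-D3(BJ)/def2-SVP in the gas phase for the bromo member, 5.5 kcal/mol, is lower than that for the 1,3-dioxolan-2-yl member, 9.1 kcal/mol.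

As a final look at the two barriers, the barrier in electronic energy above the reactant at its lowest located minimum at B3LYP-D3(BJ)/def2-SVP in the gas phase for the 1,3-dioxolan-2-yl member, 38.1 kcal/mol, is higher than that for the bromo member, 32.9 kcal/mol.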